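Question: for the rearrangement `[H]/N=[C:5](\C)[N+:1](=[CH2:2])/[C:8]([O-:3])=[CH:9]/O>>[H]/N=[C:5](\C)[CH:9](O)[C:8](=[O:3])[N:1]=[CH2:2]`, follow the changing bonds along the computed path and state where the transition state lies and how high the barrier is.

The bond to be made is C9-C5 and the bond to be broken is C5-N1. In the reactant `[H]/N=[C:5](\C)[N+:1](=[CH2:2])/[C:8]([O-:3])=[CH:9]/O` the imine carbon C5, which carries a methyl group, is attached to the positively charged nitrogen N1. That nitrogen also holds the methylene carbon C2 by a double bond and is joined to C8. C8 bears the negatively charged oxygen O3 and is drawn with a double bond to C9, the carbon with the hydroxyl group. In the product `[H]/N=[C:5](\C)[CH:9](O)[C:8](=[O:3])[N:1]=[CH2:2]` the carbon C5 stands on C9, so the group built on C5 has moved from one end of the chain N1, C8, C9 to the other. As drawn, C9-C8 drops to a single bond and C8-O3 rises to a double bond, and both formal charges are gone.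

Three things are open. How do the two bonds at C5 stand at the start of the stretch in which they change, and what has the molecule paid in energy there? Where on that stretch does the transition state lie? Does the change run in one stage or in several?

Two conventions come in at this place. For every word on bonding, the bond orders are of Wiberg's kind, in the IAO basis. For the heights, energies are given in electronic energy at B3LYP-D3(BJ)/def2-SVP in the gas phase, unless something else is named, and a barrier is counted from the minimum at the reactant end of the path.

The place to look at in the molecule is C5, with its old partner N1 on one side and its new partner C9 on the other. In the calculation, at 1% of the stretch of the path in which the bonds change the electronic energy at B3LYP-D3(BJ)/def2-SVP in the gas phase is 19.0 kcal/mol above the minimum at the reactant end of the path, with C9-C5 at 2.46 Å (bond order 0.05), C5-N1 at 1.49 Å (0.90).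

Next comes the question of the saddle point. On the same scale, the transition state lies at 36% of the stretch of the path in which the bonds change, and judged by how far the bond changes have come, the transition state is early. The climb to it is a barrier in electronic energy above the minimum at the reactant end of the path at B3LYP-D3(BJ)/def2-SVP in the gas phase that comes to 33.5 kcal/mol. A single-point energy on the same geometries yields a barrier in electronic energy above the minimum at the reactant end of the path at ωB97M-V/def2-TZVP//B3LYP-D3(BJ)/def2-SVP in the gas phase that comes to 33.0 kcal/mol.

How far along does each of the two bonds reach the middle of its own change? By the computed bond orders, C5-N1 is half changed at 39% of the stretch of the path in which the bonds change, and C9-C5 is half changed at 48% of that stretch. As for the shape of the whole change, along the path the bonds change in one stage.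

What remains is the product side of the path, where the same two distances at C5 are the ones to read again. There, at 74% of the stretch of the path in which the bonds change the electronic energy at B3LYP-D3(BJ)/def2-SVP in the gas phase is 10.1 kcal/mol above the minimum at the reactant end of the path, with C9-C5 at 1.86 Å (bond order 0.73), C5-N1 at 2.18 Å (0.10).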